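Straight from `[CH2:5]=[CH:8][CH:4]=[O:1].C1CO[CH:7]=[CH:2]C1>>C1CO[C@H:7]2[CH2:5][CH:8]=[CH:4][O:1][C@H:2]2C1`, here is what sits at the reacting atoms. In `[CH2:5]=[CH:8][CH:4]=[O:1]`, acrolein, the aldehyde carbon C4 carries O1 and is joined through C8 to the terminal methylene C5. In `[CH:2]1=[CH:7]OCCC1`, the ring oxygen sits directly on C7 and a ring methylene sits on C2, with C7 and C2 the two alkene carbons of a six-membered ring. The step drawn here, read from left to right, is a hetero-Diels-Alder reaction of a heterodiene with an alkene. The heterodiene is the chain C5, C8, C4, O1 of acrolein, and the alkene is the double bond between C7 and C2. Two bonds form: C5-C7 joins the methylene end of acrolein to the alkene carbon bearing the ring oxygen, and O1-C2 joins the carbonyl oxygen to the other alkene carbon. C4-O1, C5-C8 and C7-C2 each drop to a single bond, and C8-C4 rises to a double bond. At the saddle point the reacting atoms form a ring of six atoms, in the exo arrangement. New in `[CH:8]1=[CH:4][O:1][C@H:2]2CCCO[C@H:7]2[CH2:5]1` is a second six-membered ring, fused to the old one at C7-C2; C7 now bears the old ring oxygen and C5, C2 bears O1 and the ring methylene, and both are stereocentres. Measured from the separated molecules, the two barriers share one level, B3LYP-D3(BJ)/def2-SVP, which also gave geometries and harmonic frequencies; each gas counts as ideal, 1 atm, 298.15 K; in this class two molecules meet at the saddle point. To the electronic barrier are added the changes in zero-point energy and thermal enthalpy and the entropy term, which is minus the temperature times the change in entropy. This step's barrier goes from 22.3 kcal/mol in electronic energy to 37.0 kcal/mol in free energy: by +14.7 kcal/mol. Taken alone the entropy term amounts to +13.9 kcal/mol; joining two freely moving molecules into one unit at the saddle point trades translation and rotation for vibration. 153 steps of the class are counted: their median correction is +14.6 kcal/mol, and four of five run from +13.8 kcal/mol to +15.5 kcal/mol; this step's correction lies inside that range. With 14.6 kcal/mol added, the electronic barrier met the barrier in free energy within 0.9 kcal/mol in at least four of five counted steps; the same serves for a further step of the class. For this step the sum is 36.9 kcal/mol, the computed barrier 37.0 kcal/mol: a gap of 0.1 kcal/mol, inside the margin.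

How often such an estimate holds was counted on some computed cases of the class; for further cases it may hold less often.

This step's electronic barrier is better taken from ωB97M-V/def2-TZVP, which on the same geometries gives 29.4 kcal/mol.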